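In `O=[C:6]1[N:8](O)[CH2:2][CH2:5]1>>O[N:8]=[CH2:2].O=[C:6]=[CH2:5]` the reacting atoms carry a carbonyl oxygen on C6, a hydroxy group on N8 and two hydrogens each on C2 and C5. The steps of one class all share one pattern of changing bonds between the same elements; in this step a carbon-carbon bond breaks, a carbon-nitrogen bond breaks, a carbon-carbon single bond becomes a double bond and a carbon-nitrogen single bond becomes a double bond; the members are steps that start from one molecule, taken from two public data sets and computed anew. Of a structure only the changing bonds, and which of them have an atom in common, decide on membership; 9 non-hydrogen atoms is the largest member's size.

How are these atoms linked in the reactant? `O=[C:6]1[CH2:5][CH2:2][N:8]1O` is a cyclic amide with one four-membered ring: C6 is bonded to N8, N8 to C2, C2 to C5, and C5 back to C6. The molecule is neutral, and no atom carries a formal charge.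

Which bonds are lost? C2-C5 breaks and N8-C6 breaks. These two ring bonds share no atom. The ring is gone, and one molecule becomes two: C2 stays bonded to N8, and C5 to C6.

What shape do the reacting atoms take between the two ends? At the saddle point C2, C5, C6 and N8 make up a ring of four atoms.

What is new in the products? C2-N8 rises to a double bond in `[CH2:2]=[N:8]O`, formaldoxime, where N8 now bears C2 and the hydroxy group, and C2 is a methylene end. C5-C6 rises to a double bond in `[CH2:5]=[C:6]=O`, ketene, where C6 now bears two double bonds, one to oxygen and one to C5, and C5 is a methylene end.

Both barriers count from the minimum at the reactant end of the path, at B3LYP-D3(BJ)/def2-SVP, with geometries and harmonic frequencies of that level, as an ideal gas at 298.15 K and 1 atm; in this class one molecule passes through the saddle point. A free energy of activation holds more than the electronic barrier: the changes in zero-point energy and thermal enthalpy, and the entropy change times minus the temperature. This step's barrier goes from 62.2 kcal/mol in electronic energy to 59.1 kcal/mol in free energy: by -3.1 kcal/mol. In the 77 steps counted for this class the median correction is -3.5 kcal/mol, four in five from -4.7 kcal/mol to -2.2 kcal/mol; this step's correction lies inside that range. An estimate for a further step of the class: its electronic barrier with 3.5 kcal/mol taken off, give or take 1.3 kcal/mol; at least four counted steps in five bear that out. Here: 62.2 kcal/mol less 3.5 kcal/mol leaves 58.7 kcal/mol, against 59.1 kcal/mol computed: 0.4 kcal/mol apart, inside the margin.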